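Notes to self, read straight off the drawing. The reactant `C[C:6](N)([NH:8][C:7](=O)O)[CH3:2]` has a carbon, C6, with four groups on it: two methyl groups, one of them C2, an amino group, and the nitrogen N8. N8 bears one hydrogen and the carbon C7. C7 is the carbon of a carbamic acid group, with a carbonyl oxygen and a hydroxyl group on it. The whole reaction as drawn: `C[C:6](N)([NH:8][C:7](=O)O)[CH3:2]>>[H]/[N:8]=[C:6](\C)N.O=[C:7](O)[CH3:2]`.

The class of this step gathers steps that start from one molecule, drawn from two public data sets and recomputed at one level, in each of which, as here, a carbon-carbon bond forms, a carbon-carbon bond breaks, a carbon-nitrogen bond breaks and a carbon-nitrogen single bond becomes a double bond. For the class it counts which bonds change and which of them share an atom, nothing else in the molecule; no member has more than 10 non-hydrogen atoms.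

Now the bonds, one at a time. C2-C7 forms, joining the methyl carbon C2 to the carbonyl carbon C7. C6-C2 breaks, which parts that methyl group from C6. N8-C7 breaks, which parts the carbamic acid carbon from its nitrogen. C6-N8 rises to a double bond. At the saddle point the reacting atoms C2, C6, N8 and C7 form a ring of four atoms. One molecule gives two. The first product, `[H]/[N:8]=[C:6](\C)N`, is an amidine: C6 now bears the double bond to N8, a methyl group and the amino group, and N8 bears one hydrogen. The second, `[CH3:2][C:7](=O)O`, is acetic acid: C7 now bears the methyl carbon C2 beside its carbonyl oxygen and hydroxyl group.

One level throughout, B3LYP-D3(BJ)/def2-SVP, geometries and harmonic frequencies included; 298.15 K, an ideal gas at 1 atm; in this class one molecule passes through the saddle point; each barrier is taken from the minimum at the reactant end of the path. To the electronic barrier are added the changes in zero-point energy and thermal enthalpy and the entropy term, which is minus the temperature times the change in entropy. For this step the calculation gives 81.8 kcal/mol in electronic energy and 78.6 kcal/mol in free energy: its correction is -3.2 kcal/mol. In the 151 steps counted for this class the median correction is -3.0 kcal/mol, four in five from -4.1 kcal/mol to -1.5 kcal/mol; this step's correction lies inside that range. Taking 3.0 kcal/mol off the electronic barrier of each of these steps gave the one in free energy to within 1.5 kcal/mol in at least four cases in five: the margin to keep. 81.8 kcal/mol less 3.0 kcal/mol leaves 78.8 kcal/mol; computed: 78.6 kcal/mol; the gap, 0.2 kcal/mol, lies inside the margin.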